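Notes on one step, for later. The forecaster saw the structures, the bonds that change, the level, the medium and the question, and it saw no number from the calculation: no energy, no length, no orbital, no charge. The first part of these notes runs on the drawing alone.

The step as drawn: `CO[c:1]1o[cH:8][cH:7][cH:9]1.Brc1ccc(C[CH:6]=[O:3])cc1>>CO[C@:1]12O[C@H:8]([CH:7]=[CH:9]1)[O:3][C@H:6]2Cc1ccc(Br)cc1`. The step drawn here, read from left to right, is a hetero-Diels-Alder reaction of a diene with a heterodienophile. Partner A is `CO[c:1]1[cH:9][cH:7][cH:8]o1`, which bears C1, C7, C8 and C9, and partner B is `[O:3]=[CH:6]Cc1ccc(Br)cc1`, which bears O3 and C6.

Reading the drawing: C1 carries the methoxy group and is bonded to the ring oxygen and to C9. C8 is the other ring carbon on that oxygen, and it is bonded to C7. C7 and C9 are joined, which closes the five-membered ring. C6 is the aldehyde carbon, double-bonded to O3, and a methylene links it to the benzene ring that bears the bromine. Two bonds form: C1-C6 and C8-O3. C6-O3 drops to a single bond, C9-C7 rises to a double bond, and C1-C9 and C7-C8 drop to single bonds. C1, C9, C7, C8, O3 and C6 make up a new ring of six atoms, and the ring oxygen stays as a bridge between C1 and C8.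

Now the reasoning from those structures. The forecaster judged partner A a reluctant diene because it would have to give up the stabilization of its ring. It reasoned that partner B would be a poor dienophile because the aldehyde carries no activating group. The methoxy group on C1 was expected to help by raising the highest occupied orbital of the diene. The forecaster inferred a barrier from these points. The forecaster thought the two forming bonds would be unequal. It reasoned that polarization of the carbonyl would hold back the approach of the oxygen, so C8-O3 should stay longer than C1-C6. The forecaster inferred a length for each bond. The forecaster concluded from the two bonds and the ring that the transition state should sit centrally between reactants and product.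

What the calculation gives, in turn, with the geometry at the front. The optimised saddle point has a single imaginary frequency of 491i cm-1, and the path runs in one stage. The carbon-carbon bond in the making shows C1-C6 at 1.88 Å at the transition state. The forecast of 2.02 Å for C1-C6 turned out 0.14 Å too long, which counts as a hit. On the carbon-oxygen side the structure has C8-O3 at 2.06 Å. The forecast of 2.20 Å for C8-O3 turned out 0.14 Å too long, which counts as a hit. Two lengths give the scale: C1-C6 at 1.57 Å at the product end of the path and C8-O3 at 1.45 Å.

Next come bond orders and charges. Bond orders are Wiberg bond orders in the IAO basis and charges are IAO charges, at B3LYP-D3(BJ)/def2-SVP. In these terms the saddle point shows C1-C6 with a bond order of 0.56 at the transition state and C8-O3 with a bond order of 0.34. The ring of partner A carries C9-C7 with a bond order of 1.61, C1-C9 with a bond order of 1.15 and C7-C8 with a bond order of 1.25. The carbonyl of partner B carries C6-O3 with a bond order of 1.36. C1-C6 has made 61% of its change in bond order, and C8-O3 has made 37% of its change in bond order. The two forming bonds have made 49% of their change in bond order on average. The blind forecast that the transition state would be central holds: this is a central transition state. C1-C6 is further along than C8-O3 at the transition state.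

Orbitals next. The partners can pair up in two ways. The gap from the HOMO of partner B to the LUMO of partner A at B3LYP-D3(BJ)/def2-SVP, 7.3 eV, is larger than the gap from the HOMO of partner A to the LUMO of partner B at B3LYP-D3(BJ)/def2-SVP, 4.5 eV.

Now the charge. Partner A has given up 0.29 e of charge at the transition state, and partner B has taken up 0.29 e of charge at the transition state. The atoms of partner B start with C6 with a charge of 0.28 e at the reactant end of the path and O3 with a charge of -0.38 e. They then carry C6 with a charge of 0.14 e at the transition state and O3 with a charge of -0.50 e.

Energies close these notes. The level is ωB97M-V/def2-TZVP//B3LYP-D3(BJ)/def2-SVP in the gas phase, the energies are given in electronic energy and a barrier is counted from the separated molecules, unless something else is named. Start with the cost of bending each partner. The electronic distortion energy of partner B at B3LYP-D3(BJ)/def2-SVP in the gas phase, 19.1 kcal/mol, is smaller than that of partner A, 30.8 kcal/mol. Against those two costs stands an electronic interaction energy of -30.0 kcal/mol between the two distorted partners at the transition state at B3LYP-D3(BJ)/def2-SVP in the gas phase. The 30.8 kcal/mol of electronic energy to distort partner A, the 19.1 kcal/mol of electronic energy to distort partner B and the electronic interaction energy of -30.0 kcal/mol between them add up to the barrier of 19.9 kcal/mol in electronic energy above the separated molecules at B3LYP-D3(BJ)/def2-SVP in the gas phase. Across the whole step the calculation has a -3.5 kcal/mol reaction energy in electronic energy between the separate, relaxed molecules of the two sides at ωB97M-V/def2-TZVP//B3LYP-D3(BJ)/def2-SVP in the gas phase.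

How high is the climb? Level after level on the same structures (the saddle point and the minima on both sides, from B3LYP-D3(BJ)/def2-SVP), the barrier in electronic energy above the separated molecules in the gas phase reads 19.9 kcal/mol at B3LYP-D3(BJ)/def2-SVP, 28.1 kcal/mol at B3LYP/6-31G(d), 21.0 kcal/mol at PBE0-D3(BJ)/def2-TZVP, 26.7 kcal/mol at ωB97X-D/def2-TZVP and 23.0 kcal/mol at ωB97M-V/def2-TZVP. The blind forecast of 27.0 kcal/mol for the barrier in electronic energy above the separated molecules at ωB97M-V/def2-TZVP//B3LYP-D3(BJ)/def2-SVP in the gas phase turned out 4.0 kcal/mol too high.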